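`O=[C:8]=[C:5](F)F.CC(C)(F)[C:6]#[CH:7]`

Which quantity at the transition state changes along with the barrier across eight members of one ring closure between a ketene and a terminal alkyne?

One position varies. The alkyne carbon C6 is bonded to a carbon with two methyl groups, and the third group on that carbon is fluoro, nitro, bromo, cyclopropyl, trifluoromethyl, ethyl, chloro or isopropyl. The ketene partner is the same throughout. The fluoro member serves as the drawn example: `O=[C:8]=[C:5](F)F.CC(C)(F)[C:6]#[CH:7]>>CC(C)(F)[C:6]1=[CH:7][C:8](=O)[C:5]1(F)F`. The product `CC(C)(F)[C:6]1=[CH:7][C:8](=O)[C:5]1(F)F` holds a four-membered ring. In every member two bonds form, C5-C6 and C8-C7. C5-C8 drops to a single bond. C7-C6, a triple bond in the alkyne, is drawn as a double bond in the ring. C8 keeps its oxygen as a ketone group, and C5 keeps its two fluorines.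

The varied group stands outside the ring. In the alkyne, its attached atom lies two bonds from C6 and three bonds from C7. By that attached atom the members fall into three groups. Fluoro, chloro and bromo place a halogen there. Nitro places a nitrogen with a formal positive charge, bonded to two oxygens. Cyclopropyl, trifluoromethyl, ethyl and isopropyl place a carbon; the cyclopropyl group brings a three-membered ring of its own, and the trifluoromethyl group is the one of these four that bears fluorine.

How high is the barrier in each member? Unless the sentence names something else, read every energy as electronic energy at ωB97M-V/def2-TZVP on geometries from B3LYP-D3(BJ)/def2-SVP in the gas phase and every barrier as measured from the separated molecules. The members can be taken in four pairs. In the opening pair, a halogen stands beside the nitro group, and the barrier in electronic energy above the separated molecules at ωB97M-V/def2-TZVP//B3LYP-D3(BJ)/def2-SVP in the gas phase for the fluoro member, 7.3 kcal/mol, and that for the nitro member, 7.5 kcal/mol, are about the same. The second pair sets a halogen beside a ring group: the barrier in electronic energy above the separated molecules at ωB97M-V/def2-TZVP//B3LYP-D3(BJ)/def2-SVP in the gas phase for the bromo member, 5.8 kcal/mol, and that for the cyclopropyl member, 5.5 kcal/mol, are about the same. Both groups of the third pair attach through carbon, and the barrier in electronic energy above the separated molecules at ωB97M-V/def2-TZVP//B3LYP-D3(BJ)/def2-SVP in the gas phase for the trifluoromethyl member, 7.2 kcal/mol, is higher than that for the ethyl member, 4.6 kcal/mol. The fourth pair brings the remaining halogen and the branched carbon group, where the barrier in electronic energy above the separated molecules at ωB97M-V/def2-TZVP//B3LYP-D3(BJ)/def2-SVP in the gas phase for the chloro member, 6.4 kcal/mol, is higher than that for the isopropyl member, 4.7 kcal/mol. Across all eight, the calculation arrives at a range of 2.9 kcal/mol between the lowest and the highest value of the barrier in electronic energy above the separated molecules at ωB97M-V/def2-TZVP//B3LYP-D3(BJ)/def2-SVP in the gas phase in the series.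

What is the reaction energy in the third pair? The trifluoromethyl member comes to a reaction energy of -74.4 kcal/mol in electronic energy between the separate, relaxed molecules of the two sides at ωB97M-V/def2-TZVP//B3LYP-D3(BJ)/def2-SVP in the gas phase for the trifluoromethyl member. Beside it stands a reaction energy of -75.1 kcal/mol in electronic energy between the separate, relaxed molecules of the two sides at ωB97M-V/def2-TZVP//B3LYP-D3(BJ)/def2-SVP in the gas phase for the ethyl member.

Now the transition state itself. Bond orders are Wiberg bond orders in the IAO basis and charges are IAO charges, at B3LYP-D3(BJ)/def2-SVP. Where on the path does it stand? The transition state is early in all eight members.

Which of the two new bonds has come further? C8-C7 has covered 34% of the way to its product bond order at the transition state of the fluoro member, and C5-C6 has covered 9% of the way to its product bond order. For comparison, C8-C7 has covered 32% of the way to its product bond order at the transition state of the ethyl member, and C5-C6 has covered 7% of the way to its product bond order. The same question put to two further groups brings this answer: at the transition state of the bromo member, C5-C6 is less advanced than C8-C7, and at the transition state of the nitro member, C8-C7 is further along than C5-C6.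

How long is the C8-C7 contact? The optimised geometries show a C8-C7 distance of 2.00 Å at the transition state of the bromo member and a C8-C7 distance of 1.95 Å at the transition state of the cyclopropyl member.

Charges come next, one atom at a time. What does C6, the alkyne carbon nearest the varied group, carry? Here the calculation places 0.08 e on C6 at the transition state of the ethyl member, 0.08 e on C6 at the transition state of the cyclopropyl member and 0.06 e on C6 at the transition state of the bromo member. And the two ketene carbons? The optimised structures carry 0.37 e on C5 at the transition state of the fluoro member and 0.36 e on C5 at the transition state of the ethyl member. Beside these stand 0.27 e on C8 at the transition state of the fluoro member and 0.27 e on C8 at the transition state of the ethyl member.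

That leaves C7, the terminal alkyne carbon, which bears the hydrogen. In rising order of the charge on C7 at the transition state: the cyclopropyl member, -0.20 e, and the ethyl member, -0.20 e, and the isopropyl member, -0.20 e, about the same; the bromo member, -0.17 e, and the chloro member, -0.17 e, and the fluoro member, -0.17 e, and the trifluoromethyl member, -0.17 e, and the nitro member, -0.15 e, about the same.

Does the charge on C7 go along with the barrier among these members?

Among the eight members, in every pair that differs in both, the lower barrier in electronic energy above the separated molecules at ωB97M-V/def2-TZVP//B3LYP-D3(BJ)/def2-SVP in the gas phase goes with the more negative charge on C7 at the transition state; in four further pairs the barrier differs though that charge does not.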